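Here is a student's question: in `Clc1ccccc1[C@H:3]([CH:8]=[CH2:6])[S:9][C:5]#[N:4]>>Clc1ccccc1/[CH:3]=[CH:8]/[CH2:6][N:4]=[C:5]=[S:9]`, how high is the barrier, what does the transition state look like, and how close does a forecast from the structures alone come?

The forecaster thought of sulfur straight away: a large, soft atom whose bond to carbon should be long and easily stretched. Let us read the drawing with that atom in view. C3 carries the ortho-chlorophenyl ring, the C8-C6 double bond and S9. S9 is joined to C5, and C5 is tied to N4 by a triple bond. On the product side, N4 is bonded to C6 and to C5, and the ring now stands on a carbon-carbon double bond. So N4-C6 forms and S9-C3 breaks. C8-C6 drops to a single bond, and C3-C8 rises to a double bond. C5-S9 rises to a double bond as well, and N4-C5 drops to a double bond. The reacting atoms C3, C8, C6, N4, C5 and S9 form a ring of six atoms at the transition state.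

The step drawn here, read from left to right, is a [3,3]-sigmatropic rearrangement of an allylic cyanate or thiocyanate to an isocyanate or isothiocyanate.

The forecaster reasoned that C3 would be a benzylic centre, with delocalization into the ring easing the loosening S9-C3 bond. It argued that the C3-C8 double bond would end up conjugated with the ring, and that both transition state and product would profit. Bond breaking should therefore run well ahead of bond making. The forecaster pictured a somewhat dissociative transition state. S9-C3 would be stretched far beyond its normal length there, and N4-C6 would still be well beyond a full bond. With that benzylic help and an easy cleavage of sulfur from carbon, the barrier should be moderate. The product should lie downhill by a modest amount, since it would gain conjugation and hold the more stable isothiocyanate. The forecaster concluded that advanced bond breaking, unadvanced bond making and that modest energy release would place the transition state near the middle of the path.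

Now for the calculation, beginning with the saddle point itself, which carries a single imaginary frequency of 201i cm-1. Start with the breaking bond. The optimised reactant has S9-C3 measuring 1.91 Å at the reactant end of the path. The saddle point has S9-C3 measuring 2.68 Å at the transition state. The forecast of 2.55 Å for S9-C3 was 0.13 Å too short, which counts as a hit.

The forming bond comes next, and the saddle point has N4-C6 measuring 2.25 Å. The forecast of 2.25 Å for N4-C6 was exactly right, which counts as a hit. For comparison, the path ends with N4-C6 measuring 1.43 Å at the product end of the path. The motion across the saddle point divides between the two bonds: N4-C6 makes up 78% of the stretching of the two forming and breaking bonds in the imaginary mode, while S9-C3 makes up 22% of the stretching of the two forming and breaking bonds in the imaginary mode.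

Lengths are one measure, and bonding is another. Here by bond order is meant the Wiberg bond order in the IAO basis, by charge the IAO charge, at B3LYP-D3(BJ)/def2-SVP. The computed saddle point has S9-C3 with a bond order of 0.28 at the transition state and N4-C6 with a bond order of 0.24. Around the rest of the ring it has C5-S9 with a bond order of 1.50 and C3-C8 with a bond order of 1.42. The remaining pair stands with N4-C5 with a bond order of 2.43 and C8-C6 with a bond order of 1.51.

What do these orders amount to as progress along the path? On the breaking side, S9-C3 has made 69% of its change in bond order. On the forming side, N4-C6 has made 24% of its change in bond order. Put as a comparison, at the transition state, N4-C6 is less advanced than S9-C3. As for the sequence, along the path S9-C3 changes before N4-C6.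

The charges on the atoms of the breaking bond can be followed too. The reactant has a charge of 0.21 e on S9 at the reactant end of the path and a charge of -0.14 e on C3. The saddle point has a charge of -0.03 e on S9 at the transition state and a charge of -0.06 e on C3.

Now take the two bonds as a pair. The two forming and breaking bonds have made 46% of their change in bond order on average. The blind forecast that the transition state would be central holds: this is a central transition state. Along the path the bonds change in one stage.

That leaves the energies, and one convention covers them: unless the sentence names something else, read every energy as electronic energy at ωB97M-V/def2-TZVP on geometries from B3LYP-D3(BJ)/def2-SVP in the gas phase and every barrier as measured from the reactant at its lowest located minimum. The step as a whole comes with a reaction energy that comes to -6.8 kcal/mol between the reactant and the product, each at its lowest located minimum, in electronic energy at ωB97M-V/def2-TZVP//B3LYP-D3(BJ)/def2-SVP in the gas phase.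

How does a surrounding medium act on the climb? Two continuum models give a first answer. Going from the gas phase to the SMD (solvation model based on density) continuum model of acetonitrile at B3LYP-D3(BJ)/def2-SVP, in electronic energy, lowers the barrier, counted from the reactant at its lowest located minimum, by 2.8 kcal/mol. Going from the gas phase to the SMD (solvation model based on density) continuum model of toluene at B3LYP-D3(BJ)/def2-SVP, in electronic energy, lowers the barrier, counted from the reactant at its lowest located minimum, by 1.9 kcal/mol.

Finally, how high is the climb itself? Level after level on the same structures (the saddle point and the minima on both sides, from B3LYP-D3(BJ)/def2-SVP), the barrier in electronic energy above the reactant at its lowest located minimum in the gas phase reads 12.8 kcal/mol at B3LYP-D3(BJ)/def2-SVP, 21.8 kcal/mol at M06-2X/6-311+G(d,p), 20.8 kcal/mol at M06-2X/6-31G(d), 21.3 kcal/mol at ωB97X-D/def2-SVP and 23.2 kcal/mol at ωB97M-V/def2-TZVP. The blind forecast of 24.0 kcal/mol for the barrier in electronic energy above the reactant at its lowest located minimum at ωB97M-V/def2-TZVP//B3LYP-D3(BJ)/def2-SVP in the gas phase was 0.8 kcal/mol too high, which counts as a hit.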